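`C/[CH:1]=[CH:9]/[CH:5]=[CH2:2].O=C(C1CC1)[CH:8]=[CH2:6]`

Start with what the drawing offers. A methyl group sits on C1, one end of the chain in `C/[CH:1]=[CH:9]/[CH:5]=[CH2:2]`, while the other end, C2, is a plain methylene. In `O=C(C1CC1)[CH:8]=[CH2:6]`, a carbonyl group carrying a cyclopropyl ring sits on C8, and C6 is a methylene end. The step as drawn is `C/[CH:1]=[CH:9]/[CH:5]=[CH2:2].O=C(C1CC1)[CH:8]=[CH2:6]>>C[C@@H:1]1[CH:9]=[CH:5][CH2:2][C@@H:8](C(=O)C2CC2)[CH2:6]1`.

As drawn, from left to right, this step is a Diels-Alder reaction.

C2-C8 and C1-C6 are the two bonds that form, and a six-membered ring closes with the methyl group on C1 and the carbonyl group on C8. C5-C9 rises to a double bond, and C2-C5, C9-C1 and C8-C6 each drop to a single bond. The saddle point and the minima on both sides were optimised at B3LYP-D3(BJ)/def2-SVP. That saddle point is exo, with the carbonyl group s-cis to the C8-C6 double bond, and there the reacting atoms form a ring of six atoms. Every other level is a single point on those geometries.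

As someone planning a reaction, I have two questions. How high is the barrier, and how far does that number differ from level to level? And how far below the starting molecules does the product lie?

Here the level is B3LYP-D3(BJ)/def2-SVP in the gas phase, energies are told in electronic energy and a barrier is measured from the separated molecules, save where something else is named. For the saddle point, the calculation has a barrier of 9.7 kcal/mol in electronic energy above the separated molecules at B3LYP-D3(BJ)/def2-SVP in the gas phase. The product side comes with a reaction energy that comes to -43.3 kcal/mol in electronic energy between the separate, relaxed molecules of the two sides at B3LYP-D3(BJ)/def2-SVP in the gas phase.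

Now keep the same functional and change the basis set. On the same geometries, the calculation yields a barrier of 9.3 kcal/mol in electronic energy above the separated molecules at B3LYP-D3(BJ)/6-31G(d)//B3LYP-D3(BJ)/def2-SVP in the gas phase. For the whole step, it yields a reaction energy that comes to -43.3 kcal/mol in electronic energy between the separate, relaxed molecules of the two sides at B3LYP-D3(BJ)/6-31G(d)//B3LYP-D3(BJ)/def2-SVP in the gas phase. With B3LYP-D3(BJ)/def2-SVP as the reference, B3LYP-D3(BJ)/6-31G(d)//B3LYP-D3(BJ)/def2-SVP moves the barrier, counted from the separated molecules, by no more than 0.4 kcal/mol, in electronic energy in the gas phase: the two values count as about the same.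

Next, return to the original basis set with another functional. The saddle point now stands at a barrier of 7.7 kcal/mol in electronic energy above the separated molecules at PBE0-D3(BJ)/def2-SVP//B3LYP-D3(BJ)/def2-SVP in the gas phase. The step as a whole has a reaction energy that comes to -53.6 kcal/mol in electronic energy between the separate, relaxed molecules of the two sides at PBE0-D3(BJ)/def2-SVP//B3LYP-D3(BJ)/def2-SVP in the gas phase. With B3LYP-D3(BJ)/def2-SVP as the reference, PBE0-D3(BJ)/def2-SVP//B3LYP-D3(BJ)/def2-SVP gives a barrier, counted from the separated molecules, that is 2.0 kcal/mol lower, in electronic energy in the gas phase.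

A third functional on that basis set brings a barrier of 13.6 kcal/mol in electronic energy above the separated molecules at ωB97X-D/def2-SVP//B3LYP-D3(BJ)/def2-SVP in the gas phase. Its figure for the whole step is a reaction energy that comes to -51.5 kcal/mol in electronic energy between the separate, relaxed molecules of the two sides at ωB97X-D/def2-SVP//B3LYP-D3(BJ)/def2-SVP in the gas phase. With B3LYP-D3(BJ)/def2-SVP as the reference, ωB97X-D/def2-SVP//B3LYP-D3(BJ)/def2-SVP gives a barrier, counted from the separated molecules, that is 3.9 kcal/mol higher, in electronic energy in the gas phase.

Staying with that functional, take the other basis set on offer. On the same geometries, the saddle point comes out at a barrier of 15.3 kcal/mol in electronic energy above the separated molecules at ωB97X-D/6-311+G(d,p)//B3LYP-D3(BJ)/def2-SVP in the gas phase. From reactants to product, the calculation has a reaction energy that comes to -46.6 kcal/mol in electronic energy between the separate, relaxed molecules of the two sides at ωB97X-D/6-311+G(d,p)//B3LYP-D3(BJ)/def2-SVP in the gas phase. With B3LYP-D3(BJ)/def2-SVP as the reference, ωB97X-D/6-311+G(d,p)//B3LYP-D3(BJ)/def2-SVP gives a barrier, counted from the separated molecules, that is 5.6 kcal/mol higher, in electronic energy in the gas phase.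

The last level changes both functional and basis set. Here the saddle point stands at a barrier of 14.8 kcal/mol in electronic energy above the separated molecules at M06-2X/def2-TZVP//B3LYP-D3(BJ)/def2-SVP in the gas phase. The product side comes with a reaction energy that comes to -43.3 kcal/mol in electronic energy between the separate, relaxed molecules of the two sides at M06-2X/def2-TZVP//B3LYP-D3(BJ)/def2-SVP in the gas phase. With B3LYP-D3(BJ)/def2-SVP as the reference, M06-2X/def2-TZVP//B3LYP-D3(BJ)/def2-SVP gives a barrier, counted from the separated molecules, that is 5.1 kcal/mol higher, in electronic energy in the gas phase.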